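Student: I keep seeing several numbers quoted as the barrier of one saddle point, so which number is the barrier of this step?

Tutor: Begin with the bonds, as they appear in `[CH:7]#[N+:6][S-:1].COC[C:9](C(=O)OC)=[O:8]>>COC[C@:9]1(C(=O)OC)[CH:7]=[N:6][S:1][O:8]1`. C7-C9 and S1-O8 are the two bonds that form. C7-N6 is drawn triple on the left and double on the right, and C9-O8 drops to a single bond. C7 and S1 are the two ends of the three-atom chain through N6. C9 and O8 are the two atoms of the carbonyl group, and C9 also carries the ester group and a methoxymethyl group. The product `COC[C@]1(C(=O)OC)C=NSO1` contains a five-membered ring. The step drawn here, read from left to right, is a 1,3-dipolar cycloaddition of a nitrile sulfide to a carbonyl group. This way round is one of two ways in which these two partners could add; calculation alone does not settle which way such partners take in an experiment.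

Your question now splits into smaller ones. How high does the saddle point stand? From which starting point is that height counted? And what becomes of the number when the structures stay the same and the energy method changes?

We need a convention before any number, and it is this: energies are given in electronic energy at ωB97M-V/def2-TZVP//B3LYP-D3(BJ)/def2-SVP in the gas phase and a barrier is counted from the separated molecules, unless something else is named. The calculation gives this step a 12.7 kcal/mol barrier in electronic energy above the separated molecules at ωB97M-V/def2-TZVP//B3LYP-D3(BJ)/def2-SVP in the gas phase.

Now the starting point. The separated molecules are one zero. The two partners also form a complex, and that minimum at the reactant end of the path is a second zero. Counted from it, the same saddle point has a 20.2 kcal/mol barrier in electronic energy above the complex of the two partners at ωB97M-V/def2-TZVP//B3LYP-D3(BJ)/def2-SVP in the gas phase. And how far apart do the two zeros lie at the level that produced the geometries? Counted from the complex of the two partners the barrier in electronic energy at B3LYP-D3(BJ)/def2-SVP in the gas phase is 9.9 kcal/mol higher than counted from the separated molecules. One caution: in a basis of this size each partner borrows the other's basis functions once the two are close, which lowers the complex and the transition state by a few kcal/mol against the separated molecules (basis-set superposition).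

Next comes the level of theory. Keep the structures fixed, and let only the method that assigns their energies change. Level after level on the same structures (the saddle point and the minima on both sides, from B3LYP-D3(BJ)/def2-SVP), the barrier in electronic energy above the separated molecules in the gas phase reads 7.7 kcal/mol at B3LYP-D3(BJ)/def2-SVP, 14.1 kcal/mol at ωB97X-D/6-311+G(d,p), 12.1 kcal/mol at ωB97X-D/def2-SVP and 12.7 kcal/mol at ωB97M-V/def2-TZVP. Two of these readings can also be set directly against the geometry's own level. Going from B3LYP-D3(BJ)/def2-SVP to ωB97X-D/6-311+G(d,p)//B3LYP-D3(BJ)/def2-SVP, in electronic energy in the gas phase, raises the barrier, counted from the separated molecules, by 6.4 kcal/mol. Going from B3LYP-D3(BJ)/def2-SVP to ωB97X-D/def2-SVP//B3LYP-D3(BJ)/def2-SVP, in electronic energy in the gas phase, raises the barrier, counted from the separated molecules, by 4.4 kcal/mol.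

That leaves the question of where the step leads. The step has a reaction energy of -10.4 kcal/mol in electronic energy between the minima at the two ends of the path at B3LYP-D3(BJ)/def2-SVP in the gas phase. The path closes with a reaction energy of -22.5 kcal/mol in electronic energy between the minima at the two ends of the path at ωB97M-V/def2-TZVP//B3LYP-D3(BJ)/def2-SVP in the gas phase.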